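The reactant end of the path holds two molecules, and the step as drawn runs `C/[N+:4]([CH2-:1])=[CH:6]/C.c1ccc(C[C:8]#[CH:3])nc1>>C[N:4]1[CH2:1][C:8](Cc2ccccn2)=[CH:3][C@H:6]1C`. As drawn, from left to right, this step is a 1,3-dipolar cycloaddition of an azomethine ylide to an alkyne.

In the ylide a methylene end, C1, carries the formal negative charge and is bonded to N4, which carries the formal positive charge and a methyl group. N4 is joined by a double bond to C6, and C6 bears a methyl group and one hydrogen. The three atoms C1, N4 and C6 form a chain with carbon at both ends. In the alkyne the triple bond C3-C8 ends in C3, which bears a hydrogen. C8 carries a methylene group that links it to a pyridine ring, a ring of six atoms, at the carbon next to the ring nitrogen.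

The drawn product shows what must change. Each end of the chain meets one end of the triple bond: C6 meets C3, and C1 meets C8. Two bonds form, C6-C3 and C1-C8, and they close a ring of five atoms: N4, C1, C8, C3 and C6. C6-N4 drops to a single bond. C3-C8 goes from a triple to a double bond and now lies in the new ring. N4 and C1 carry no formal charge in the drawn product. The methyl groups stay on N4 and C6, the hydrogen stays on C3, and the methylene link to the pyridine ring stays on C8.

For all that comes next, the level is B3LYP-D3(BJ)/def2-SVP in the gas phase, the energies are given in electronic energy and a barrier is counted from the complex of the two partners, unless something else is named. Further, by bond order is meant the Wiberg bond order in the IAO basis, by charge the IAO charge.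

What lengths and bond orders do C6-C3 and C1-C8 show on the way to the transition state? The point at 25% of the stretch of the path in which the bonds change has an electronic energy at B3LYP-D3(BJ)/def2-SVP in the gas phase of 5.6 kcal/mol above the complex of the two partners, with 2.51 Å for C6-C3 (bond order 0.20), 2.51 Å for C1-C8 (0.20).

Where along the path does the transition state lie? The transition state is reached at 27% of the stretch of the path in which the bonds change.

How high does it stand? The calculation gives a 5.7 kcal/mol barrier in electronic energy above the complex of the two partners at B3LYP-D3(BJ)/def2-SVP in the gas phase, and beside it stands a 6.7 kcal/mol barrier in electronic energy above the complex of the two partners at ωB97M-V/def2-TZVP//B3LYP-D3(BJ)/def2-SVP in the gas phase.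

How far have the bond changes come at that point? Judged by how far the bond changes have come at the transition state, 21% on average (under 40% early, over 60% late), the transition state is early; the per cent of the stretch says where it lies on the way, which is another measure. Along the path the bonds change in one stage.

C6-C3 and C1-C8 are again the bonds to look at. The point at 99% of the stretch of the path in which the bonds change has an electronic energy at B3LYP-D3(BJ)/def2-SVP in the gas phase of 62.6 kcal/mol below the complex of the two partners, with 1.64 Å for C6-C3 (bond order 0.95), 1.57 Å for C1-C8 (0.96). At 99% of that stretch the path is not yet at its end: the energy there lies 14.6 kcal/mol above the minimum at the product end of the path. The step has a -77.2 kcal/mol reaction energy in electronic energy between the minima at the two ends of the path at B3LYP-D3(BJ)/def2-SVP in the gas phase.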